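In `C[Si:6](C)(C)[C@H:4]1[CH:8]=[CH:2][CH:9]=[C:1]1C(=O)C(F)(F)F>>C[Si:6](C)(C)[C@@H:8]1[CH:4]=[C:1](C(=O)C(F)(F)F)[CH:9]=[CH:2]1`, the bond Si6-C8 forms and the bond Si6-C4 breaks. Both bonds involve the silicon atom of the trimethylsilyl group. Both carbons belong to one five-membered ring, in which C8 is a direct neighbour of C4. The other neighbour of C4 is C1, which bears the trifluoroacetyl group on both sides of the arrow.

The double bonds of the ring have to move as well. C4-C1 rises to a double bond and C2-C9 rises to a double bond, while C8-C2 drops to a single bond and C9-C1 drops to a single bond. The step drawn here, read from left to right, is a [1,5]-sigmatropic shift of a silyl group around a cyclopentadiene ring.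

How high is the saddle point between these two structures, and does that question have one answer or several? A number needs a convention. In what follows, energies are given in electronic energy at ωB97M-V/def2-TZVP//B3LYP-D3(BJ)/def2-SVP in the gas phase, unless something else is named, and a barrier is counted from the reactant at its lowest located minimum. For the passage of the silyl group from C4 to C8, the calculation gives a barrier of 12.1 kcal/mol in electronic energy above the reactant at its lowest located minimum at ωB97M-V/def2-TZVP//B3LYP-D3(BJ)/def2-SVP in the gas phase.

Is that the only place to start counting? The path has a reactant end of its own, and that end is a minimum. Counted from there, the same saddle point carries a barrier of 7.7 kcal/mol in electronic energy above the minimum at the reactant end of the path at ωB97M-V/def2-TZVP//B3LYP-D3(BJ)/def2-SVP in the gas phase.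

What happens to the count when the geometries stay and the method of the energy changes? Keeping the structures of the saddle point and of the minima on both sides as B3LYP-D3(BJ)/def2-SVP gave them, the barrier in electronic energy above the reactant at its lowest located minimum in the gas phase is 13.5 kcal/mol at B3LYP-D3(BJ)/def2-SVP, 10.9 kcal/mol at M06-2X/6-31G(d), 11.4 kcal/mol at M06-2X/def2-TZVP, 11.8 kcal/mol at PBE0-D3(BJ)/def2-TZVP and 12.1 kcal/mol at ωB97M-V/def2-TZVP.

How far does each of these stand from the level that produced the geometries? Going from B3LYP-D3(BJ)/def2-SVP to M06-2X/6-31G(d)//B3LYP-D3(BJ)/def2-SVP, in electronic energy in the gas phase, lowers the barrier, counted from the reactant at its lowest located minimum, by 2.6 kcal/mol. Then, going from B3LYP-D3(BJ)/def2-SVP to M06-2X/def2-TZVP//B3LYP-D3(BJ)/def2-SVP, in electronic energy in the gas phase, lowers the barrier, counted from the reactant at its lowest located minimum, by 2.1 kcal/mol. And going from B3LYP-D3(BJ)/def2-SVP to PBE0-D3(BJ)/def2-TZVP//B3LYP-D3(BJ)/def2-SVP, in electronic energy in the gas phase, lowers the barrier, counted from the reactant at its lowest located minimum, by 1.7 kcal/mol.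

Where does the step lead? It leads to `C[Si:6](C)(C)[C@H:8]1[CH:2]=[CH:9][C:1](C(=O)C(F)(F)F)=[CH:4]1`, with the silyl group on C8 and the ring double bonds in their new places. The step has a reaction energy in electronic energy between the minima at the two ends of the path at B3LYP-D3(BJ)/def2-SVP in the gas phase that comes to -0.6 kcal/mol. It also has a reaction energy in electronic energy between the minima at the two ends of the path at ωB97M-V/def2-TZVP//B3LYP-D3(BJ)/def2-SVP in the gas phase that comes to -3.0 kcal/mol.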